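In the reaction as drawn, `CC[N+:8](=[CH2:6])[O-:4].CCC[C:9]#[N:7]>>CCC[C:9]1=[N:7][CH2:6][N:8](CC)[O:4]1`, an ethyl group sits on N8, two hydrogens on C6 and a propyl group on C9, while O4 and N7 carry no substituent. As drawn, from left to right, this step is a 1,3-dipolar cycloaddition of a nitrone to a nitrile. The nitrone `[CH2:6]=[N+:8]([O-:4])CC` is a chain of three atoms, C6, N8 and O4: C6 is a methylene end double-bonded to N8, N8 bears a formal positive charge, and O4, singly bonded to N8, bears a formal negative charge. The nitrile `CCC[C:9]#[N:7]` has a triple bond between C9 and N7, and N7 is its end atom. The product `CCC[C:9]1=[N:7][CH2:6][N:8](CC)[O:4]1` is one neutral molecule with a five-membered ring of the atoms O4, N8, C6, N7 and C9. Two bonds are new on the product side: C6-N7 joins the methylene end of the nitrone to the nitrile nitrogen, and O4-C9 joins the nitrone oxygen to the nitrile carbon. No atom leaves its partner. C6-N8 drops to a single bond, and N7-C9 is drawn as a double bond in the ring. The formal charges on N8 and O4 are gone on the product side. The geometries come from B3LYP-D3(BJ)/def2-SVP and stay the same at both levels; electronic energies in the gas phase are used throughout; reaction energies are differences between the separate, relaxed molecules of the two sides. This step's reaction energy is -25.2 kcal/mol at M06-2X/def2-TZVP and -26.8 kcal/mol at ωB97M-V/def2-TZVP: the reaction energy shifts by -1.6 kcal/mol. Among the 67 steps counted for this class, the median shift is -1.9 kcal/mol, with eight of ten between -2.5 kcal/mol and -1.3 kcal/mol; this step is among those counted and lies inside that span. For a further step of this class, the estimate of the reaction energy at ωB97M-V/def2-TZVP is the value at M06-2X/def2-TZVP less 1.9 kcal/mol, usually to within 0.6 kcal/mol, as far as that span reaches from the median; the margin is on the shift between the two levels alone, not on how accurate either level is. This step by the rule: -25.2 kcal/mol less 1.9 kcal/mol comes to -27.1 kcal/mol, against -26.8 kcal/mol at ωB97M-V/def2-TZVP, a gap of 0.3 kcal/mol, inside the margin.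

How often such an estimate holds was counted on some computed cases of the class; for further cases it may hold less often.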